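We begin with what the forecaster could see and what it could not. It had the structures, the bonds that change, the level and the medium in front of it, and it had no number of the calculation. Let us write the step on the board as it stood in front of the forecaster: `C/[CH:1]=[CH:9]/CC#N.Clc1ccc([C:4](=[O:7])[O:6][OH:5])cc1>>C[C@@H:1]1[C@@H:9](CC#N)[O:5]1.Clc1ccc([C:4]([OH:7])=[O:6])cc1`. The step drawn here, read from left to right, is an epoxidation of an alkene by a peracid (the Prilezhaev reaction). Partner A is `C/[CH:1]=[CH:9]/CC#N`, which bears C1 and C9, and partner B is `[O:7]=[C:4]([O:6][OH:5])c1ccc(Cl)cc1`, which bears C4, O5, O6, O7 and H5.

Let us read the drawing slowly. C1 carries a methyl group, and C9 carries a methylene that ends in the cyano group. O5 is the outer oxygen of the peroxide and holds H5, O6 links it to C4, and O7 is the carbonyl oxygen on C4. Three bonds form: C1-O5, C9-O5 and H5-O7. Two break: O5-H5 and O5-O6. On the right of the arrow, one product holds a three-membered ring of two carbons and one oxygen. The other product is the carboxylic acid, in which the former H5 is bonded to O7 and O6 is the carbonyl oxygen.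

Now we follow the forecaster. The forecaster reasoned that the methyl on C1 would be mildly donating. It reasoned that the cyano group should pull density away from C9 through the methylene. From this it expected C9-O5 to stay somewhat stretched at the transition state. The forecaster thought the proton transfer would be intrinsically easy. It expected H5 to be still bonded to O5 at the saddle yet well on its way to O7. The forecaster judged that bond formation to carbon would be only moderately advanced. It assumed that the oxygen-oxygen cleavage and the proton shift would be partway along. It concluded that the transition state would be central. The forecaster argued that the chlorine on the ring should make partner B a better electrophile. It expected the weakly withdrawing group on partner A to slow the step a little.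

Then the calculation. The saddle point it locates has a single imaginary frequency of 435i cm-1. The path runs in one stage. We look at the carbon-oxygen contact on C9, where the optimised structure has C9-O5 measuring 2.02 Å at the transition state. The forecast of 2.10 Å for C9-O5 came out 0.08 Å too long, which counts as a hit. Its neighbour on the other alkene carbon comes in with C1-O5 measuring 2.13 Å. The new partner of the proton is O7, and the computed geometry has H5-O7 measuring 1.59 Å. The forecast of 1.30 Å for H5-O7 came out 0.29 Å too short. For the old partner we write O5-H5 measuring 0.99 Å at the reactant end of the path and O5-H5 measuring 1.02 Å at the transition state side by side. The peroxide link gets the same treatment, with O5-O6 measuring 1.42 Å at the reactant end of the path and O5-O6 measuring 1.83 Å at the transition state.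

We need a yardstick for the next question: charges are IAO charges and bond orders are Wiberg bond orders in the IAO basis, at B3LYP-D3(BJ)/def2-SVP. How far has each bond come on its road from reactant to product? Taking the two carbon-oxygen bonds, C1-O5 has covered 30% of the way to its product bond order at the transition state, and C9-O5 has covered 35% of the way to its product bond order. For the peroxide link, O5-O6 has covered 47% of the way to its product bond order. For the proton, H5-O7 has covered 16% of the way to its product bond order, and O5-H5 has covered 12% of the way to its product bond order. Along the path H5-O7 and O5-H5 change together. The several forming and breaking bonds have made 28% of their change in bond order on average at the transition state. The blind forecast that the transition state would be central does not hold: the transition state is early.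

That leaves the height of the climb, and we fix our convention on the board: energies are given in electronic energy with zero-point energy at ωB97M-V/def2-TZVP//B3LYP-D3(BJ)/def2-SVP in the gas phase and a barrier is counted from the separated molecules, unless something else is named. We can first split the climb into what each partner pays and what the pair gets back: the 2.2 kcal/mol of electronic energy to distort partner A, the 27.3 kcal/mol of electronic energy to distort partner B and the electronic interaction energy of -18.0 kcal/mol between them add up to the barrier of 11.5 kcal/mol in electronic energy above the separated molecules at B3LYP-D3(BJ)/def2-SVP in the gas phase. For the step as a whole, the calculation arrives at a barrier of 22.3 kcal/mol at ωB97M-V/def2-TZVP//B3LYP-D3(BJ)/def2-SVP in the gas phase, in electronic energy with zero-point energy, above the separated molecules. The blind forecast of 16.0 kcal/mol for the barrier in electronic energy with zero-point energy above the separated molecules at ωB97M-V/def2-TZVP//B3LYP-D3(BJ)/def2-SVP in the gas phase came out 6.3 kcal/mol too low.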